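Read the two reactants as drawn. Methanol, `C[OH:3]`, carries a methyl group on O3 and the hydrogen H3. The vinyl imine, `[H]/N=[C:5](\C)[CH:6]=C`, has at C5 a double bond to nitrogen, a methyl group and the vinyl carbon C6, which is doubly bonded to a terminal methylene group. The products are `[H]/N=[C:5](\C)[O:3]C` and `C=[CH2:6]`. Setting the two sides next to each other shows the bookkeeping: O3-C5 forms and H3-C6 forms, while O3-H3 breaks and C5-C6 breaks. The four reacting atoms make a ring of four atoms at the transition state.

What would one say from the structures alone? The forecaster reasoned that a four-membered ring breaking a bond between two unsaturated carbons, with no catalyst and no second proton carrier, should cost a great deal. It thought that the electrophilic imine carbon would ease the attack of the oxygen lone pair, and it expected the vinyl group to be a poor leaving group that needs the proton. The forecaster argued that O3 should be well bonded to C5 before C6 would be basic enough to take H3, so it expected a short O3-C5 contact. It expected C5-C6 to be markedly stretched, and it guessed that O3-C5 would be further along than C5-C6.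

The energies are electronic energies at B3LYP-D3/TZVP in the gas phase, each side as the set optimised it, each molecule on its own: the energies and the saddle point come from the RGD1 data set, which assigned the saddle point to this reaction with a trained classifier and reports no path followed from it at a DFT level. Ours are the bond orders (Wiberg, IAO basis) and the IAO charges, at B3LYP-D3(BJ)/def2-SVP on the set's geometries.

The optimised saddle point has lengths of 1.36 Å for H3-C6 and 1.78 Å for O3-C5 and 1.23 Å for O3-H3 and 1.96 Å for C5-C6 at the transition state. For the new bond to oxygen, the forecast of 1.60 Å for O3-C5 was 0.18 Å too short. On the carbon-carbon bond that is given up: the forecast of 1.90 Å for C5-C6 was 0.06 Å too short, which counts as a hit.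

How far has each bond come? In shares of the change in bond order, O3-C5 has made 47% of its change in bond order, and C5-C6 has made 57% of its change in bond order. The blind forecast that O3-C5 would be further along than C5-C6 at the transition state has the numbers leaning against it: they put C5-C6 ahead, though not by enough on every measure for a firm call. For the proton, O3-H3 has made 56% of its change in bond order at the transition state, and H3-C6 has made 42% of its change in bond order. On the two bonds being made: O3-C5 and H3-C6 are about equally far along at the transition state. Over the whole ring, the four forming and breaking bonds have made 51% of their change in bond order on average at the transition state, and this is a central transition state.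

How high is the climb? The calculation gives a barrier of 77.6 kcal/mol above the separate reactants. As to that height, the blind forecast of 65.0 kcal/mol for the barrier was 12.6 kcal/mol too low. Comparing the two sides yields a reaction energy that comes to -2.4 kcal/mol. The way back faces a reverse barrier of 80.0 kcal/mol above the separate products.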